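What sits at the reacting atoms of this step? In `F[C:7]F.C[C:1](C)=[CH:4]c1ccoc1>>C[C:1]1(C)[C:7](F)(F)[C@H:4]1c1ccoc1`, the alkene carbon C1 carries two methyl groups. The alkene carbon C4 carries one hydrogen and a furan ring, joined through a ring carbon two bonds from the ring oxygen. The third reacting atom, C7, carries two fluorine atoms.

The step drawn here, read from left to right, is an addition of a singlet carbene to an alkene (cyclopropanation).

Which molecules stand on each side? The left side holds two separate molecules: difluorocarbene, `F[C]F`, and the alkene `CC(C)=Cc1ccoc1`. The right side holds one molecule, the cyclopropane `CC1(C)[C@H](c2ccoc2)C1(F)F`, with the furan ring as a substituent on its ring.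

Which bonds are new, and which are gone? C7-C1 forms, and C7-C4 forms. C1-C4, the double bond of the alkene, drops to a single bond. Both new bonds start from the same atom, C7, and C1, C4 and C7 make up the new ring.

What does the drawing say of the atoms on the product side? C7 has two bonds on the left and four on the right. C4 is drawn with a defined configuration in the product, and its hydrogen and furan ring stand on a ring carbon.

All energies are electronic energies in the gas phase; by reaction energy is meant the difference between the separate, relaxed molecules of the two sides; the two levels differ in how the energy is computed, not in the structures: the geometries are those of B3LYP-D3(BJ)/def2-SVP. This step's reaction energy reads -54.0 kcal/mol at B3LYP-D3(BJ)/def2-SVP and -44.7 kcal/mol at B3LYP-D3(BJ)/def2-TZVP: a shift of +9.3 kcal/mol. For this class (134 counted steps), shifts run from +8.7 kcal/mol to +10.1 kcal/mol in eight cases of ten, with a median of +9.4 kcal/mol; among those counted, this step lies inside that span. For a further step of this class, add 9.4 kcal/mol to its reaction energy at B3LYP-D3(BJ)/def2-SVP to estimate the one at B3LYP-D3(BJ)/def2-TZVP, with a margin of 0.7 kcal/mol, that span's farthest reach from its median; such a margin covers the move from one level to the other and says nothing of the error left at the second. For this step the rule yields -54.0 kcal/mol plus 9.4 kcal/mol, that is -44.6 kcal/mol, against -44.7 kcal/mol at B3LYP-D3(BJ)/def2-TZVP, a gap of 0.1 kcal/mol, inside the margin.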